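How high is the barrier of this step, and what margin do I keep on a further step of its class?

Start with the groups on the reacting atoms in the drawing: `C[C:3]#[N+:2][N-:8]/[CH:9]=[N:7]/c1cc(F)cc(F)c1>>C[c:3]1[n:2][n:8][cH:9][n:7]1-c1cc(F)cc(F)c1`. As drawn, from left to right, this step is a ring closure of an N-imidoyl nitrile imine to a 4H-1,2,4-triazole. C3, at one end of the reacting chain, carries a methyl group and is joined by a triple bond to N2, the atom with the formal positive charge. N2 is bonded to N8, the atom with the formal negative charge. A single bond links N8 to C9, which bears one hydrogen atom and a double bond to N7. N7, at the other end of the chain, carries a phenyl ring with fluorine atoms on both carbons meta to N7. The chain of five atoms is open, and its two ends, C3 and N7, are unbonded to each other. One bond forms: C3-N7. Reading the product `C[c:3]1[n:2][n:8][cH:9][n:7]1-c1cc(F)cc(F)c1` with alternating bonds, C3-N2 drops to a double bond, N8-C9 rises to a double bond and C9-N7 drops to a single bond. New in it is a five-membered ring of three nitrogen atoms and two carbon atoms, and the formal charges are gone: N2 and N8 are neutral and bear no substituent, and N7 has three single bonds, to C3, C9 and the aryl carbon.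

The two barriers are taken from the reactant at its lowest located minimum; one level serves throughout, B3LYP-D3(BJ)/def2-SVP, for geometries and harmonic frequencies too; free energies are for an ideal gas at 1 atm, 298.15 K; in this class one molecule passes through the saddle point. To reach a free energy of activation the electronic barrier is corrected for zero-point energy, for thermal enthalpy and, through minus the temperature times its change, for entropy. A barrier of 6.7 kcal/mol in free energy stands beside this step's electronic barrier of 6.3 kcal/mol: the correction is +0.4 kcal/mol. By itself the entropy term is +1.4 kcal/mol: on one molecule's way to the saddle point, translation and nearly all rotation stay as they were. In the 65 steps counted for this class the median correction is +0.6 kcal/mol, four in five from 0.0 kcal/mol to +1.2 kcal/mol; this step's correction lies inside that range. The rule to carry over: electronic barrier plus 0.6 kcal/mol gives the barrier in free energy, within 0.6 kcal/mol for at least four in five counted steps. 6.3 kcal/mol plus 0.6 kcal/mol makes 6.9 kcal/mol; computed: 6.7 kcal/mol; the gap, 0.2 kcal/mol, lies inside the margin.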